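Student: In `[CH:3]#[N+:8][CH2-:4].FC(F)(F)Oc1ccc([C:6]#[N:2])cc1>>FC(F)(F)Oc1ccc([C:6]2=[N:2][CH2:4][N:8]=[CH:3]2)cc1`, which bonds have to be made and broken, and what does each molecule bring to the step?

Tutor: Two bonds have to be made, C3-C6 and C4-N2; as for breaking, no two atoms bonded on the left stand unbonded on the right. As drawn, from left to right, this step is a 1,3-dipolar cycloaddition of a nitrile ylide to a nitrile.

The ylide is a chain of three heavy atoms. C3 carries one hydrogen and is joined to N8 by a triple bond. N8 bears a positive formal charge and is joined to C4 by a single bond. C4 carries two hydrogens and a negative formal charge.

The nitrile is a benzene ring with two groups para to each other: a cyano group and a trifluoromethoxy group, the latter attached to the ring through its oxygen. In the cyano group, C6 is the carbon bonded to the ring, and N2 is the terminal nitrogen, which has no bond to any atom other than C6.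

The product side is a single molecule with no formal charges, and it contains a new five-membered ring made of C6, N2, C4, N8 and C3, in that order. C6-N2, a triple bond on the left, is drawn double in the ring. The carbon-nitrogen triple bond of the ylide is likewise drawn double. Within the ring, C4 is a methylene group between the two nitrogens, C3 is bonded to C6, and C6 bears the benzene ring.

Reaction energies are differences between the separate, relaxed molecules of the two sides; the geometries come from B3LYP-D3(BJ)/def2-SVP and stay the same at both levels; all energies are electronic energies in the gas phase. This step's reaction energy is -62.1 kcal/mol at M06-2X/def2-TZVP and -65.5 kcal/mol at ωB97M-V/def2-TZVP, a shift of -3.4 kcal/mol. Among the 39 steps counted for this class, the median shift is -3.8 kcal/mol and eight of ten fall between -4.1 kcal/mol and -3.3 kcal/mol; among those counted, this step lies inside that span. With a further step of this class in hand, the reaction energy at ωB97M-V/def2-TZVP is estimated as the one at M06-2X/def2-TZVP less 3.8 kcal/mol, give or take 0.5 kcal/mol, that span's farthest reach from its median; the margin tells how well the one level can stand in for the other in this class, not how accurate either is. On this step: -62.1 kcal/mol less 3.8 kcal/mol gives -65.9 kcal/mol; at ωB97M-V/def2-TZVP the calculation gives -65.5 kcal/mol, 0.4 kcal/mol away, inside the margin.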